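Groups at the reacting atoms, from the drawing: the alkene `CC(C)(C)O/[CH:2]=[CH:1]/C` carries the oxygen of a tert-butoxy group on C2 and a methyl group on C1, with one hydrogen on each of these two carbons and the two substituents drawn trans across C1-C2. Nitrous oxide, `[N-:5]=[N+:8]=[O:3]`, is an unbranched chain of three atoms, N5, N8 and O3, with nothing else attached; N5 bears the formal minus charge and N8 the formal plus charge. The product side is one molecule, `CC(C)(C)O[C@H:2]1[N:5]=[N:8][O:3][C@@H:1]1C`. The step drawn here, read from left to right, is a 1,3-dipolar cycloaddition of nitrous oxide to an alkene. Two bonds form: O3-C1 joins the oxygen end of the chain to the carbon with the methyl group, and N5-C2 joins the terminal nitrogen to the carbon with the tert-butoxy group. C1-C2 drops to a single bond, and O3-N8 drops to a single bond. The product is a neutral five-membered ring of two carbons, two nitrogens and one oxygen, in the sequence C2, N5, N8, O3, C1. N5-N8 is drawn double in the ring. The formal charges of N5 and N8 are gone on this side. C1 and C2 each carry a stereo mark in the product. One set of geometries, optimised at B3LYP-D3(BJ)/def2-SVP, serves both levels; the energies are electronic, in the gas phase; a reaction energy is the difference between the separate, relaxed molecules of the two sides. From B3LYP/def2-SVP to B3LYP-D3(BJ)/def2-SVP this step's reaction energy goes from -4.0 kcal/mol to -8.8 kcal/mol, a shift of -4.8 kcal/mol. Within the class, over 284 counted steps, the median shift is -5.0 kcal/mol, with eight of ten between -6.1 kcal/mol and -4.0 kcal/mol; this step is among those counted and lies inside that span. For a further step of this class, take 5.0 kcal/mol off its reaction energy at B3LYP/def2-SVP to estimate the one at B3LYP-D3(BJ)/def2-SVP, allowing 1.1 kcal/mol, that span's farthest reach from its median; that margin is on the change of level alone. On this step: -4.0 kcal/mol less 5.0 kcal/mol gives -9.0 kcal/mol, where B3LYP-D3(BJ)/def2-SVP gives -8.8 kcal/mol, 0.2 kcal/mol away, inside the margin; if the 5.0 kcal/mol is left out, the gap comes to 4.8 kcal/mol.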